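Start with the drawing of the tert-butyl member, `CC(C)(C)/[C:2](=[CH:5]/[O:3][C:1](C)=O)[C:7](C)=[O:9]>>CC(C)(C)/[C:2]([CH:5]=[O:3])=[C:7](\C)[O:9][C:1](C)=O`. An acetyl group sits on O3, and O3 sits on C5, a carbon that carries one hydrogen. C5 is double-bonded to C2. C2 also carries C7, the carbon of a ketone with its oxygen O9 and a methyl group, and the tert-butyl group itself. The isobutyl member, `CC(C)C/[C:2](=[CH:5]/[O:3][C:1](C)=O)[C:7](C)=[O:9]`, differs only at C2: a methylene joins the branched end to C2, where the tert-butyl member has a carbon with three methyl groups.

In the step, the acetyl carbon C1 moves across: O9-C1 forms and O3-C1 breaks. C7-C2 rises to a double bond and C2-C5 drops to a single bond, while C5-O3 rises to a double bond and O9-C7 drops to a single bond. The varied group therefore stands on C2, next to C5 and C7, and C2 neither gains nor loses a neighbour as drawn.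

The forecaster reasoned that the tert-butyl group would press on the arms at C5 and C7 in the reactant. It reasoned that this reactant would sit high as a result. The forecaster expected the contact to be no worse at the transition state. The forecaster pictured the isobutyl group as able to rotate away from those arms. The forecaster concluded that the tert-butyl member would have the lower barrier, and that the gap would stem from the reactant.

The level is ωB97M-V/def2-TZVP//B3LYP-D3(BJ)/def2-SVP in the gas phase and the energies are given in electronic energy, unless something else is named; a barrier is counted from the reactant at its lowest located minimum. The blind forecast that the tert-butyl member would have the lower barrier does not hold: the barrier in electronic energy above the reactant at its lowest located minimum at ωB97M-V/def2-TZVP//B3LYP-D3(BJ)/def2-SVP in the gas phase for the isobutyl member, 18.6 kcal/mol, is lower than that for the tert-butyl member, 21.9 kcal/mol. On the size of the gap, the blind forecast of 1.2 kcal/mol for the gap by which the tert-butyl member would lie below the other, both barriers taken in electronic energy above the reactant at its lowest located minimum at ωB97M-V/def2-TZVP//B3LYP-D3(BJ)/def2-SVP in the gas phase, came out 4.5 kcal/mol too large. Set side by side, the barrier in electronic energy above the reactant at its lowest located minimum at ωB97M-V/def2-TZVP//B3LYP-D3(BJ)/def2-SVP in the gas phase of the tert-butyl member lies 3.3 kcal/mol above that of the isobutyl member.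

Now the transition states. In the reactant C1 lies three bonds from C2, through O3 and C5. The bonds to ask about are O9-C1, which forms, and O3-C1, which breaks. Bond orders are Wiberg bond orders in the IAO basis and charges are IAO charges, at B3LYP-D3(BJ)/def2-SVP. For the two bonds at C1, at the transition state of the tert-butyl member, O3-C1 and O9-C1 are about equally far along. Across the pair, the two members are about the same in the share of its change in bond order that O9-C1 has made, the share of its change in bond order that O3-C1 has made, the charge on O9, the charge on O3 and the charge on C1, all at the transition state. As for the place on the path, the transition state is central in both members.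

The step ends at an aldehyde that carries the acetate on its carbon-carbon double bond: `CC(=O)O/C(C)=C(\C=O)C(C)(C)C` for the tert-butyl member and `CC(=O)O/C(C)=C(\C=O)CC(C)C` for the isobutyl member. The reaction energy in electronic energy between the separate, relaxed molecules of the two sides at ωB97M-V/def2-TZVP//B3LYP-D3(BJ)/def2-SVP in the gas phase for the tert-butyl member, 8.3 kcal/mol, is higher than that for the isobutyl member, 3.5 kcal/mol. For the geometry's own energies, the barrier in electronic energy above the reactant at its lowest located minimum at B3LYP-D3(BJ)/def2-SVP in the gas phase for the isobutyl member, 16.6 kcal/mol, is lower than that for the tert-butyl member, 20.0 kcal/mol.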